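What happens at the labelled atoms in `C[C@H:6]([C:1](CC#N)=[O:7])[Si:2](C)(C)C>>C/[CH:6]=[C:1](\CC#N)[O:7][Si:2](C)(C)C`, and what barrier does the calculation give for this step?

Si2-O7 has to be made and Si2-C6 has to be broken; C6-C1 rises to a double bond and C1-O7 drops to a single bond. The step drawn here, read from left to right, is a 1,3-shift of a silyl group from carbon to oxygen.

The reactant, `C[C@H:6]([C:1](=[O:7])CC#N)[Si:2](C)(C)C`, is a ketone with C1 as its carbonyl carbon, double-bonded to O7. C1 carries two carbon substituents: C6 and a methylene group that ends in a cyano group. C6 is a stereocentre with four different groups: one hydrogen, one methyl group, the carbonyl carbon C1 and the silicon atom Si2. Si2 bears three methyl groups besides its bond to C6, and all three stay on it in the product. O7 is bonded to C1 alone. C6 and O7 are both neighbours of C1, so the atom that loses Si2 and the atom that gains it lie one atom apart. The methylene carbon and the cyano group keep all their bonds.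

The product, `C/[CH:6]=[C:1](\CC#N)[O:7][Si:2](C)(C)C`, is a silyl enol ether. New in it are the Si2-O7 bond, which makes O7 a bridge between C1 and Si2, and the C6-C1 double bond. C6 now bears the methyl group and its hydrogen and is no longer a stereocentre; C1 bears O7 and the methylene group. As drawn, the methyl and methylene groups stand cis across the double bond.

The geometries come from B3LYP-D3(BJ)/def2-SVP; the barriers, electronic energies in the gas phase, count from the reactant at its lowest located minimum. At B3LYP-D3(BJ)/def2-SVP this step's barrier is 34.9 kcal/mol, at B3LYP-D3(BJ)/def2-TZVP 33.7 kcal/mol: a move by -1.2 kcal/mol. For that change the class's median is -1.6 kcal/mol over 118 steps computed alike; eight of ten lie between -2.1 kcal/mol and -1.2 kcal/mol; this step lies at the upper edge of that span. The barrier at B3LYP-D3(BJ)/def2-SVP with the class's median added came within 0.5 kcal/mol of the barrier at B3LYP-D3(BJ)/def2-TZVP in eight of ten or more of these steps: allow for as much on a next step of the class. For this step too the sum came within the allowance: 33.3 kcal/mol, 0.4 kcal/mol from its barrier at B3LYP-D3(BJ)/def2-TZVP; with nothing added the two barriers lie 1.2 kcal/mol apart; this step is one of the 118 steps counted.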